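A: Start from the drawing, `CCOC(=O)/[CH:6]=[CH:2]/[CH2:8][CH2:1]/[CH:7]=[CH:9]/C`. C6 carries the ethyl ester group and is doubly bonded to C2. C2 is joined to the methylene C8, C8 to the methylene C1, C1 to C7, and C7 is doubly bonded to C9, which bears a methyl group.

B: And the product?

A: `CCOC(=O)[C@H:6]([C@H:9](C)[CH:7]=[CH2:1])[CH:2]=[CH2:8]`. C6 now holds the ester group, the vinyl group made of C2 and C8, and the new link to C9. C9 keeps its methyl group and holds the vinyl group made of C7 and C1.

B: So one bond forms and one breaks.

A: Yes. C9-C6 forms. C1-C8 breaks. C7-C1 rises to a double bond, and C8-C2 rises to a double bond. C9-C7 drops to a single bond, and C2-C6 drops to a single bond. The reacting atoms form a ring of six atoms at the transition state, and its shape is a boat.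

B: Then my questions. Do the two single-bond changes go together or one after the other? Where on the path does the transition state lie? How high is it?

A: Two conventions to begin with. Throughout, by bond order is meant the Wiberg bond order in the IAO basis, by charge the IAO charge. As for energies, barriers are counted from the minimum at the reactant end of the path; unless something else is named they are given in electronic energy, in the gas phase, at B3LYP-D3(BJ)/def2-SVP.

B: Take a point on the way up. What do the methylene link and the gap between the ester-bearing carbon and the methyl-bearing carbon look like there?

A: In the calculation, at 23% of the stretch of the path in which the bonds change the electronic energy at B3LYP-D3(BJ)/def2-SVP in the gas phase is 29.4 kcal/mol above the minimum at the reactant end of the path, with C9-C6 at 2.58 Å (bond order 0.09), C1-C8 at 2.01 Å (0.69).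

B: Now the top. Where is it?

A: On the computed path, the transition state comes at 51% of the stretch of the path in which the bonds change.

B: And its height?

A: The saddle point stands for a 37.8 kcal/mol barrier in electronic energy above the minimum at the reactant end of the path at B3LYP-D3(BJ)/def2-SVP in the gas phase. A single-point energy on the same geometry yields a 46.2 kcal/mol barrier in electronic energy above the minimum at the reactant end of the path at ωB97M-V/def2-TZVP//B3LYP-D3(BJ)/def2-SVP in the gas phase.

B: Go past the top. What remains between the two methylene carbons there, and what has become of the new link?

A: On the product side, at 74% of the stretch of the path in which the bonds change the electronic energy at B3LYP-D3(BJ)/def2-SVP in the gas phase is 33.0 kcal/mol above the minimum at the reactant end of the path, with C9-C6 at 2.05 Å (bond order 0.62), C1-C8 at 2.62 Å (0.09).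

B: Is there any second stage hidden in that?

A: The path has a single stage.

B: That leaves the sequence of the two bonds. Which of them changes first?

A: Going by the bond orders, along the path C1-C8 changes before C9-C6.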